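`C=CC[N+:3](=[CH2:5])[O-:2].CS(=O)(=O)[C:1](C)=[CH2:7]`

Note to self, keep the labels straight. Bonds to make: C5-C1 and O2-C7, both new, in `C=CC[N+:3](=[CH2:5])[O-:2].CS(=O)(=O)[C:1](C)=[CH2:7]>>C=CC[N:3]1[CH2:5][C@@:1](C)(S(C)(=O)=O)[CH2:7][O:2]1`. Bonds to break outright: none as drawn. C5-N3 drops to a single bond and C1-C7 drops to a single bond, each starting out drawn as a double bond. N3-O2 is drawn as a single bond on both sides.

The step drawn here, read from left to right, is a 1,3-dipolar cycloaddition of a nitrone to an alkene.

Reading the structures one at a time. In the nitrone `C=CC[N+:3](=[CH2:5])[O-:2]`, N3 carries the formal plus charge, O2 carries the formal minus charge, C5 is a methylene end doubly bonded to N3, and an allyl group hangs on N3. In the alkene `[CH2:7]=[C:1](C)S(C)(=O)=O`, C1 holds a methyl group and a methylsulfonyl group, and C7 is the methylene end. The product is `C=CC[N:3]1[CH2:5][C@@:1](C)(S(C)(=O)=O)[CH2:7][O:2]1`, and it holds a five-membered ring. Going round it: N3, C5, C1, C7, O2, and back to N3. Three of those ring atoms are carbon. C1 keeps both its groups and ends up with four neighbours: the methyl carbon, sulfur, C5 and C7. The allyl group is drawn unchanged on N3. The drawn product carries neither formal charge.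

What stays open is the path between these structures, and walking it needs an energy scale and a measure of bonding. For that, here the level is B3LYP-D3(BJ)/def2-SVP in the gas phase, energies are told in electronic energy and a barrier is measured from the complex of the two partners, save where something else is named, and by bond order is meant the Wiberg bond order in the IAO basis.

Walking from the reactant end, the atom pairs to watch are C5 with C1 and O2 with C7. In the calculation, 3% of the way along the stretch of the path in which the bonds change, the electronic energy at B3LYP-D3(BJ)/def2-SVP in the gas phase lies 2.6 kcal/mol above the complex of the two partners; C5-C1 measures 2.75 Å (bond order 0.06), O2-C7 measures 2.41 Å (0.11).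

Where does the transition state lie? On the computed path, the transition state comes at 53% of the stretch of the path in which the bonds change. How high is it? The calculation gives a barrier of 10.6 kcal/mol at B3LYP-D3(BJ)/def2-SVP in the gas phase, in electronic energy, above the complex of the two partners. Beside that stands a barrier of 12.8 kcal/mol at ωB97M-V/def2-TZVP//B3LYP-D3(BJ)/def2-SVP in the gas phase, in electronic energy, above the complex of the two partners. How far have the bond changes come there? Judged by how far the bond changes have come at the transition state, 42% on average (under 40% early, over 60% late), the transition state is central; the per cent of the stretch says where it lies on the way, which is another measure. The path has a single stage.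

Back to C5-C1 and O2-C7, now on the descent. Then, on the computed path, 96% of the way along the stretch of the path in which the bonds change, the electronic energy at B3LYP-D3(BJ)/def2-SVP in the gas phase lies 11.5 kcal/mol below the complex of the two partners; C5-C1 measures 1.72 Å (bond order 0.86), O2-C7 measures 1.51 Å (0.90). From the point at 96% of that stretch the energy has 8.4 kcal/mol yet to fall to the minimum at the product end of the path. In the calculation the step has a reaction energy of -19.9 kcal/mol at B3LYP-D3(BJ)/def2-SVP in the gas phase, in electronic energy, between the minima at the two ends of the path.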